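Start with the reactant on the board and ask which groups sit on the reacting atoms: `O=[c:2]1[o:8][n:4][c:1](-[c:9]2ccc(-c3ncco3)o2)[o:5]1`. You see a five-membered ring. It runs through C1, O5, C2, O8 and N4. C2 carries a carbonyl oxygen outside the ring and is bonded to both O5 and O8. N4 is bonded to O8 on one side and to C1 on the other. C1 carries the substituent, a furan ring joined through C9, and that furan bears an oxazole ring on its far side. Now write out the whole step: `O=[c:2]1[o:8][n:4][c:1](-[c:9]2ccc(-c3ncco3)o2)[o:5]1>>O=[C:2]=[O:8].c1coc(-c2cc[c:9]([N:4]=[C:1]=[O:5])o2)n1`. The step drawn here, read from left to right, is a loss of carbon dioxide from a dioxazolone to an isocyanate (the Lossen type). Read the two sides against each other and you find one bond that forms, C9-N4, and three that break, C9-C1, N4-O8 and C2-O5. So C9 moves from C1 to N4 as the ring comes apart.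

What would you expect from these structures alone? The forecaster reasoned that N4-O8 would stretch first because it was the weakest bond. It argued that losing that bond would create the demand for the shift of C9. C9 was thought to swing across from C1 to N4 only after the transition state. That should give a path in two stages, fragmentation and then shift. The forecaster judged that a very stable departing carbon dioxide would push the transition state early. The forecaster also thought C9 would be a good migrating carbon, and it expected this to lower the barrier somewhat.

Now to the calculation, and first its terms: unless something else is named, an energy here is an electronic energy at B3LYP-D3(BJ)/def2-SVP in the gas phase and a barrier is counted from the minimum at the reactant end of the path. Bond orders are Wiberg bond orders in the IAO basis and charges are IAO charges. Put your eye on N4-O8 and C2-O5 on the climb: at 26% of the stretch of the path in which the bonds change, the electronic energy at B3LYP-D3(BJ)/def2-SVP in the gas phase is 38.0 kcal/mol above the minimum at the reactant end of the path, with C9-N4 at 2.15 Å (bond order 0.13), C9-C1 at 1.49 Å (0.93), N4-O8 at 1.84 Å (0.50), C2-O5 at 1.91 Å (0.37).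

Where does the transition state lie? The transition state is reached at 32% of the stretch of the path in which the bonds change. The blind forecast that the transition state would be early does not hold: the four forming and breaking bonds have made 43% of their change in bond order at the transition state, on average: by that measure (under 40% early, over 60% late) it is central; where it lies on the way, in per cent of the stretch, is another measure.

How high does it stand? The calculation gives a barrier of 43.2 kcal/mol at ωB97M-V/def2-TZVP//B3LYP-D3(BJ)/def2-SVP in the gas phase, in electronic energy, above the minimum at the reactant end of the path. Beside it stands a barrier of 39.4 kcal/mol at B3LYP-D3(BJ)/def2-SVP in the gas phase, in electronic energy, above the minimum at the reactant end of the path. The blind forecast of 30.0 kcal/mol for the barrier in electronic energy above the minimum at the reactant end of the path at B3LYP-D3(BJ)/def2-SVP in the gas phase proved 9.4 kcal/mol too low.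

Do the bonds change together or one after the other? The blind forecast that N4-O8 would change before C9-N4 along the path holds: along the path C9-N4 lags behind N4-O8. Along the path C2-O5 changes before C9-N4, and along the path C9-C1 lags behind N4-O8.

And the shape of the path? The blind forecast that the path would run in two stages does not hold: the path has a single stage.

Turn now to C9 and its bonds to N4 and C1: at 98% of the stretch of the path in which the bonds change, the electronic energy at B3LYP-D3(BJ)/def2-SVP in the gas phase is 20.1 kcal/mol below the minimum at the reactant end of the path, with C9-N4 at 1.41 Å (bond order 0.98), C9-C1 at 2.02 Å (0.09), N4-O8 at 2.72 Å (0.00), C2-O5 at 2.57 Å (0.01). At 98% of that stretch the path is not yet at its end: the energy there lies 29.9 kcal/mol above the minimum at the product end of the path. The step as a whole has a -50.0 kcal/mol reaction energy at B3LYP-D3(BJ)/def2-SVP in the gas phase, in electronic energy, between the minima at the two ends of the path.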